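Question: which bonds does the step `COC(=O)[C:1]1=[C:7](c2cccc(C#N)c2)[C@@H:3]2O[C@H:6]1[CH:4]=[CH:9]2>>COC(=O)[C:1]#[C:7]c1cccc(C#N)c1.o1[cH:3][cH:9][cH:4][cH:6]1` change, and what stands at its reacting atoms? As drawn, from left to right, this step is a retro-Diels-Alder loss of an alkyne from a 7-oxanorbornadiene to a furan.

The two bonds that break are C3-C7 and C6-C1, and the product side has no bond between a pair of atoms that stood apart in the reactant. The reactant is bicyclic: C1, C7, C3, C9, C4 and C6 make up a six-membered carbon ring, and one oxygen atom is bonded to both C3 and C6. Two five-membered rings share that oxygen, C3 and C6, one running through C1 and C7, the other through C9 and C4. The reactant has two carbon-carbon double bonds in its ring, C1-C7 and C9-C4. C1 carries a methyl ester group through the carbonyl carbon. C7 carries a phenyl ring, and a cyano group stands meta to C7 on that ring. C3, C6, C9 and C4 each carry one hydrogen. One product is the alkyne, in which C1-C7 rises to a triple bond between the ester-bearing carbon and the aryl-bearing carbon. The other product is furan, whose five-membered ring consists of the oxygen, C3, C9, C4 and C6. In that ring, C3-C9 rises to a double bond, C4-C6 rises to a double bond, and C9-C4 drops to a single bond.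

By reaction energy is meant the difference between the separate, relaxed molecules of the two sides; the comparison is of electronic energies in the gas phase; the geometries come from B3LYP-D3(BJ)/def2-SVP and stay the same at both levels. The reaction energy of this step is 9.0 kcal/mol at B3LYP/def2-SVP, 19.3 kcal/mol at B3LYP-D3(BJ)/def2-SVP; that is a shift of +10.3 kcal/mol. Among the 242 steps counted for this class, the median shift is +7.0 kcal/mol and eight of ten fall between +5.5 kcal/mol and +10.2 kcal/mol; among those counted, this step lies over that span. As to a further step of the class, the class's rule gives its reaction energy at B3LYP-D3(BJ)/def2-SVP as the one at B3LYP/def2-SVP plus 7.0 kcal/mol, with a margin of 3.2 kcal/mol, as far as that span reaches from the median; it is the shift's spread that the margin measures: how near either level comes to the true value is another matter. This step by the rule: 9.0 kcal/mol plus 7.0 kcal/mol comes to 16.0 kcal/mol; the calculation at B3LYP-D3(BJ)/def2-SVP has 19.3 kcal/mol, a gap of 3.3 kcal/mol, outside the margin.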